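`C[Si](C)(C)C/[CH:8]=[CH:4]/[CH:3]=[CH2:1].N#C[C:2]#[CH:6]`

The bonds of this step change in a ring of six atoms at the saddle point, C1, C3, C4, C8, C2 and C6, and the reaction as drawn is `C[Si](C)(C)C/[CH:8]=[CH:4]/[CH:3]=[CH2:1].N#C[C:2]#[CH:6]>>C[Si](C)(C)C[C@@H:8]1[CH:4]=[CH:3][CH2:1][CH:6]=[C:2]1C#N`. As drawn, from left to right, this step is a Diels-Alder reaction with an alkyne as the dienophile. C1 is the methylene end of the diene, and C8, its other end, carries the trimethylsilylmethyl group. In the alkyne, C2 carries the cyano group and C6 a hydrogen. Two bonds form, C1-C6 and C8-C2, and they close a six-membered ring in the product. C3-C4 rises to a double bond. C1-C3 drops to a single bond, and C4-C8 drops to a single bond. C6-C2, a triple bond in the alkyne, stands as a double bond in the product.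

The saddle point and the minima on both sides were optimised at B3LYP-D3(BJ)/def2-SVP in the gas phase. The other levels here are single-point energies on those structures. How high is this saddle point above the two separated molecules, and how far does that number differ from level to level? What does each level give for the whole step?

Unless the sentence names something else, read every energy as electronic energy at B3LYP-D3(BJ)/def2-SVP in the gas phase and every barrier as measured from the separated molecules. The geometry's own level gives the step a barrier of 8.8 kcal/mol at B3LYP-D3(BJ)/def2-SVP in the gas phase, in electronic energy, above the separated molecules. The next level in line keeps the dispersion term, changes the basis set and gives a barrier of 7.5 kcal/mol at B3LYP-D3(BJ)/6-31G(d)//B3LYP-D3(BJ)/def2-SVP in the gas phase, in electronic energy, above the separated molecules. With that basis set and the dispersion term removed, the calculation yields a barrier of 15.6 kcal/mol at B3LYP/6-31G(d)//B3LYP-D3(BJ)/def2-SVP in the gas phase, in electronic energy, above the separated molecules.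

Now the reaction energies, in the same order of levels. The geometry's own level assigns the step a -65.5 kcal/mol reaction energy at B3LYP-D3(BJ)/def2-SVP in the gas phase, in electronic energy, between the separate, relaxed molecules of the two sides. The next level in line gives a -66.5 kcal/mol reaction energy at B3LYP-D3(BJ)/6-31G(d)//B3LYP-D3(BJ)/def2-SVP in the gas phase, in electronic energy, between the separate, relaxed molecules of the two sides. The level with the dispersion term removed gives a -55.5 kcal/mol reaction energy at B3LYP/6-31G(d)//B3LYP-D3(BJ)/def2-SVP in the gas phase, in electronic energy, between the separate, relaxed molecules of the two sides.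

How large is the shift in each barrier, and in which direction? With B3LYP-D3(BJ)/def2-SVP as the reference, B3LYP-D3(BJ)/6-31G(d)//B3LYP-D3(BJ)/def2-SVP gives a barrier, counted from the separated molecules, that is 1.3 kcal/mol lower, in electronic energy in the gas phase. For the level with the dispersion term removed, with B3LYP-D3(BJ)/def2-SVP as the reference, B3LYP/6-31G(d)//B3LYP-D3(BJ)/def2-SVP gives a barrier, counted from the separated molecules, that is 6.8 kcal/mol higher, in electronic energy in the gas phase. Outside that comparison, ωB97M-V/def2-TZVP, which benchmarks usually find more accurate, gives this step a barrier of 17.1 kcal/mol on the same geometries. ωB97M-V/def2-TZVP also gives this step a reaction energy of -65.7 kcal/mol, though it may overshoot there.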